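`[H]/N=[C:8]1\[NH:7][C:4](=O)[N:2]1N>>N=[C:8]=[N:2]N.O=[C:4]=[NH:7]` Of the two ring bonds that must break, the one between the amino-bearing ring nitrogen and the carbonyl carbon or the one between the ring nitrogen that bears hydrogen and the imine carbon, which has come furthest at the transition state?

As drawn, the reactant `[H]/N=[C:8]1\[NH:7][C:4](=O)[N:2]1N` is a ring of two nitrogens and two carbons. One carbon is a carbonyl carbon, the other bears an imine group outside the ring, and one nitrogen bears an amino group. The bonds N2-C4 and N7-C8 break, and the ring opens into `N=[C:8]=[N:2]N` and `O=[C:4]=[NH:7]`. In the calculation, the product end of the path is one complex in which the product molecules lie side by side.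

In the order reactant end of the path, transition state, product end, the bonds that change have these Wiberg orders (IAO basis, at B3LYP-D3(BJ)/def2-SVP): N2-C4 1.02, 0.72, 0.01; N7-C8 1.00, 0.21, 0.00; N7-C4 1.01, 1.51, 2.01; N2-C8 1.00, 1.47, 1.91. The bond N7-C8 joins the ring nitrogen that bears hydrogen to the imine carbon, N2-C4 joins the amino-bearing nitrogen to the carbonyl carbon, and of the bonds that form or break, N7-C8, which breaks, has come furthest at the transition state, 79% of its change in bond order, and N2-C4, which breaks, least, 30%. A synchronicity of 1 would mean that the bonds that form or break (N2-C4 and N7-C8) have all gone through the same share of their change in bond order at the transition state; it is 0.56, and the bonds that only change their order are not counted in it.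

Again reactant end, transition state, product end of the path: the labelled atoms' IAO charges, at B3LYP-D3(BJ)/def2-SVP, in e: C4 0.49, 0.46, 0.52; N7 -0.41, -0.61, -0.46; C8 0.35, 0.41, 0.29; N2 -0.14, -0.08, -0.22. N7 is the ring nitrogen with a hydrogen on it, placed between the carbonyl carbon and the imine carbon, and it stays with the carbonyl group in the second product; of the three places it is at the transition state that N7 is most negative: by 0.20 e against the reactant end of the path, by 0.15 e against the product end. Added up over the changing bonds that end at one atom, the Wiberg orders at the reactant end of the path, at the transition state and at the product end come to: N7 (N7-C8 and N7-C4): 2.01, 1.72, 2.01, lowest at the transition state. Where a labelled atom with two or more changing bonds is more negative at the transition state than at either end of the path, the sum of these bonds' orders is lowest at the transition state, by 0.10 or more against both ends, in 95 of every 100 such atoms in the steps computed for this set as this one was, neither lowest nor highest by that much in 5, and highest in 0; N7 belongs to the 95 with the lowest sum at the transition state.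

For the opening of the ring across N2-C4 and N7-C8, the computed path has a barrier of 37.9 kcal/mol in electronic energy above the minimum at the reactant end of the path at ωB97M-V/def2-TZVP//B3LYP-D3(BJ)/def2-SVP in the gas phase.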